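Start with the groups around the reacting atoms, and read them off the drawing: `C[C:7]1=[C:8](c2ncco2)[O:9][C:4](=[O:1])[C:3]1=[O:6]>>C[C:7]([C:8](c1ncco1)=[O:9])=[C:3]=[O:6].[C-:4]#[O+:1]`. As drawn, from left to right, this step is a loss of carbon monoxide from a furan-2,3-dione to an alpha-oxoketene.

What do you find in the reactant? A five-membered ring runs through C7, C8, O9, C4 and C3. C4 carries O1 as a carbonyl oxygen, C3 carries O6 the same way, and C4-C3 joins these two carbonyl carbons directly. C7 bears a methyl group. C8 bears an oxazole ring, attached through that ring's carbon between nitrogen and oxygen. C7 and C8 share the ring's carbon-carbon double bond, and O9 links C8 to C4.

Which bonds change? O9-C4 breaks and C4-C3 breaks, and C4 departs with O1 as carbon monoxide, drawn with a triple bond, a formal minus charge on C4 and a formal plus charge on O1. In the open-chain product, O9-C8 rises to a double bond, which makes C8 a ketone carbon attached to the oxazole ring. C7-C8 drops to a single bond. C3-C7 rises to a double bond, and C3 is now the central carbon of the ketene, doubly bonded to both C7 and O6.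

Every barrier is taken from the reactant at its lowest located minimum; every barrier here is an electronic energy at B3LYP-D3(BJ)/def2-SVP; every structure stays as optimised in the gas phase; a solvent model changes the energy alone. This step's barrier stands at 33.1 kcal/mol in the gas phase and at 34.7 kcal/mol in a conductor-like polarizable continuum model of toluene; that makes a shift of +1.6 kcal/mol. Taking the 368 counted steps of the class together, a median shift of +1.7 kcal/mol is found, and a span of +0.9 kcal/mol to +2.0 kcal/mol for eight of ten; this step, itself counted, lies within that span. Should a further step of the class come up, the barrier in the conductor-like model of toluene is estimated as the one in the gas phase plus 1.7 kcal/mol, in most cases within 0.8 kcal/mol, the span's greatest distance from the median; the margin speaks of the shift alone and leaves open whether the continuum model is right. Taking this step as the case, 33.1 kcal/mol plus 1.7 kcal/mol is 34.8 kcal/mol; in the conductor-like model of toluene the calculation finds 34.7 kcal/mol, so that 0.1 kcal/mol lies between the two, inside the margin; the barrier in the gas phase, left as it is, lies 1.6 kcal/mol from the value computed in the conductor-like model of toluene.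

How often such an estimate holds was counted on some computed cases of the class; for further cases it may hold less often.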